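The forecaster pictured one cyclic event in which a three-membered ring does the work that a double bond usually does. It reasoned that the ring bond would open while a methyl hydrogen is handed over and a new carbon-carbon bond closes a six-membered ring. The forecaster thought that breaking a bond to hydrogen on a plain methyl group would be costly, and it reasoned that cleaving a carbon-carbon single bond in the same event would add to the cost. It expected the opening of the small ring and the hydroxyl group to bring the barrier down somewhat. The new carbon-carbon bond should be long at the transition state, the forecaster argued. It pictured the breaking bond to hydrogen as stretched, with the hydrogen roughly equidistant between its two carbons. The forecaster judged that the release of energy would pull the transition state toward the reactant, but it concluded that the amount of bond reorganisation would keep it central.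

What has to be known before any of this can be weighed? To begin with, the structures. The reactant is `O/[CH:6]=[CH:8]/[C@H:5]1C[C@H:4]1[CH3:7]`, the product `O[C@@H:6]1[CH:8]=[CH:5]C[CH2:4][CH2:7]1`. C7 is the methyl carbon on C4, and C4 and C5 are neighbours in the three-membered ring. C6 carries the hydroxyl group and is doubly bonded to C8. Between reactant and product, C7-H7 breaks, C4-C5 breaks, C4-H7 forms and C6-C7 forms. C5-C8 rises to a double bond and C6-C8 drops to a single bond. The reacting atoms make a ring of six at the saddle point.

Where do the atoms stand there? The calculation gives C7-H7 at 1.33 Å and C4-C5 at 2.07 Å and C4-H7 at 1.31 Å and C6-C7 at 2.46 Å at the transition state. For reference, it gives C7-H7 at 1.09 Å in the reactant as the data set optimised it and C4-C5 at 1.51 Å. On the other side it gives C4-H7 at 1.09 Å in the product as the data set optimised it and C6-C7 at 1.53 Å. The mode that defines the saddle point comes out as a single imaginary frequency of 1421i cm-1.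

Lengths alone do not say what share of its change each bond has made. A convention is needed here: by bond order is meant the Wiberg bond order in the IAO basis, by charge the IAO charge, at B3LYP-D3(BJ)/def2-SVP on the data set's geometries. On the two breaking bonds: C7-H7 has made 54% of its change in bond order at the transition state, and C4-C5 has made 66% of its change in bond order. On the two forming bonds: C4-H7 has made 47% of its change in bond order, and C6-C7 has made 27% of its change in bond order. How do the carbon-carbon bonds compare? At the transition state, C4-C5 is further along than C6-C7. For all four: the four forming and breaking bonds have made 49% of their change in bond order on average at the transition state. The two bonds of the three-carbon unit between them show a bond order of 1.41 for C5-C8 and a bond order of 1.47 for C6-C8.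

How high is the saddle point? A convention comes before the answer: the level is ωB97X-D3/def2-TZVP in the gas phase and the energies are given in electronic energy, unless something else is named; a barrier is counted from the reactant as the data set optimised it. The saddle point and the energies at ωB97X-D3/def2-TZVP come from the data set of Grambow, Pattanaik and Green, which checked that the motion of the imaginary mode fits the bonds that change and reports no path followed down from the saddle point; ours, on the data set's geometries, are the bond orders, the charges and any energy named at B3LYP-D3(BJ)/def2-SVP. The data set lists this step in the opposite direction: the side told here as the reactant is the one that it lists as the product, and the barrier told here is counted from the data set's own energies of the saddle point and of that side. The calculation gives a barrier in electronic energy at ωB97X-D3/def2-TZVP in the gas phase (above the reactant as the data set optimised it) that comes to 82.3 kcal/mol. What lies on the far side? It gives a reaction energy of -22.8 kcal/mol in electronic energy at ωB97X-D3/def2-TZVP in the gas phase (between the two sides as the data set optimised them). The way back then has a 105.1 kcal/mol reverse barrier in electronic energy at ωB97X-D3/def2-TZVP in the gas phase (above the product as the data set optimised it).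

Now the verdicts, item by item. On the bond to hydrogen: the blind forecast of 1.40 Å for C7-H7 at the transition state was 0.07 Å too long, which counts as a hit. On the new carbon-carbon bond: the forecast of 2.20 Å for C6-C7 was 0.26 Å too short. On the position of the saddle point: the blind forecast that the transition state would be central holds: the saddle point is central. On the height: the blind forecast of 40.0 kcal/mol for the barrier in electronic energy at ωB97X-D3/def2-TZVP in the gas phase (above the reactant as the data set optimised it) was 42.3 kcal/mol too low.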